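Notes to self, nitrile oxide plus nitroalkene. Start at the reactant end, with every bond still as drawn. One partner is `CC(=O)[C:4]#[N+:1][O-:2]`: an acetyl group on C4, then C4, N1 and O2 in a row, with the formal plus on N1 and the formal minus on O2. The other is `CC/[CH:5]=[CH:3]/[N+](=O)[O-]`: an alkene between C5 and C3, where C5 carries the ethyl group and C3 carries the nitro group. The product is `CC[C@H:5]1[O:2][N:1]=[C:4](C(C)=O)[C@@H:3]1[N+](=O)[O-]`, a five-membered ring holding O2, N1, C4, C3 and C5.

Reading the two drawings against each other gives the bookkeeping. C4-C3 forms, and O2-C5 forms. C4-N1 drops to a double bond, and C3-C5 drops to a single bond. The acetyl carbon end of the dipole therefore joins the nitro-bearing carbon, and the oxygen end joins the ethyl-bearing carbon. At the saddle point the reacting atoms form a ring of five atoms.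

Questions I want settled as I walk the path. Is there one stage or an intermediate on the way? Where in the stretch of bond change does the transition state sit? How far has each of the two new bonds come at that place? How high is the climb?

Conventions, so I can read these notes again: the bond orders are of Wiberg's kind, in the IAO basis and the charges are IAO charges; energies are given in electronic energy at B3LYP-D3(BJ)/def2-SVP in the gas phase, unless something else is named, and a barrier is counted from the complex of the two partners.

On the overall shape, the path runs in one stage.

Now a point on the way up, looking at the two gaps that have to close, carbon to carbon and oxygen to carbon: 25% into the stretch of the path in which the bonds change, the electronic energy at B3LYP-D3(BJ)/def2-SVP in the gas phase stands at 14.5 kcal/mol above the complex of the two partners; C4-C3 is 2.39 Å long (bond order 0.14), O2-C5 is 2.36 Å long (0.14).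

What to look at next is the top itself. As for its place, the transition state comes at 39% of the stretch of the path in which the bonds change. Judged by how far the bond changes have come, the transition state is early. For the two new bonds compared there, at the transition state, C4-C3 and O2-C5 are about equally far along.

Then the height. The climb comes out as a barrier of 16.3 kcal/mol in electronic energy above the complex of the two partners at B3LYP-D3(BJ)/def2-SVP in the gas phase. On the same geometries, a single-point energy yields a barrier of 18.9 kcal/mol in electronic energy above the complex of the two partners at ωB97M-V/def2-TZVP//B3LYP-D3(BJ)/def2-SVP in the gas phase.

Beyond the top I want a marker for each new bond separately. For the carbon-carbon bond, C4-C3 reaches half of its change at 52% of the stretch of the path in which the bonds change. For the oxygen-carbon bond, O2-C5 reaches half of its change at 57% of that stretch.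

Finally the product end, where the thing to check is what the two ring-closing bonds look like and where the energy stands: 97% into the stretch of the path in which the bonds change, the electronic energy at B3LYP-D3(BJ)/def2-SVP in the gas phase stands at 22.3 kcal/mol below the complex of the two partners; C4-C3 is 1.59 Å long (bond order 0.94), O2-C5 is 1.62 Å long (0.81).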